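The amino member is `C/[CH:6]=[C:7](\N)C[C:9](=O)[OH:8]>>C[CH:6]([OH:8])[C:7]1(N)C[C:9]1=O`, and the methyl member is `C/[CH:6]=[C:7](\C)C[C:9](=O)[OH:8]>>C[C@@H:6]([OH:8])[C@@:7]1(C)C[C:9]1=O`. In each reactant a methylene group links the acid carbon C9 to the alkene carbon C7, and C9 carries the hydroxyl oxygen O8. C6 is the other alkene carbon and bears a methyl group and a hydrogen.

Which bonds must change? C9-C7 forms and closes a three-membered ring that keeps the carbonyl group. C6-O8 forms, and C9-O8 breaks. C7-C6 drops to a single bond. At the saddle point the reacting atoms form a ring of four atoms.

Where does the one change sit? It sits on C7 itself, an atom that gains a bond. The group there is an amino group in one reactant and a methyl group in the other, and nothing else differs.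

What would one make of this from the structures alone? The forecaster reasoned that the nitrogen lone pair would feed electron density into the distorted double bond. It reasoned that this push would stabilise the positive character building on the carbon framework as the hydroxyl oxygen moves across. The forecaster thought that the reactant's own conjugation would be partly given up on the way, but it expected the help at the transition state to outweigh that. The methyl group was thought to do much less for any charge separation. The forecaster therefore expected the amino member to have the lower barrier, by a moderate margin.

For the energies that come now, the level is ωB97M-V/def2-TZVP//B3LYP-D3(BJ)/def2-SVP in the gas phase and the energies are given in electronic energy, unless something else is named; a barrier is counted from the minimum at the reactant end of the path. On the order of the two barriers, the blind forecast that the amino member would have the lower barrier does not hold: the barrier in electronic energy above the minimum at the reactant end of the path at ωB97M-V/def2-TZVP//B3LYP-D3(BJ)/def2-SVP in the gas phase for the amino member, 87.5 kcal/mol, is higher than that for the methyl member, 83.6 kcal/mol. The blind forecast of 3.0 kcal/mol for the gap by which the amino member would lie below the other, both barriers taken in electronic energy above the minimum at the reactant end of the path at ωB97M-V/def2-TZVP//B3LYP-D3(BJ)/def2-SVP in the gas phase, came out 6.9 kcal/mol too large. From one member to the other, the barrier in electronic energy above the minimum at the reactant end of the path at ωB97M-V/def2-TZVP//B3LYP-D3(BJ)/def2-SVP in the gas phase of the amino member lies 3.9 kcal/mol above that of the methyl member.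

How do the two saddle points look? For what comes next, by bond order is meant the Wiberg bond order in the IAO basis, by charge the IAO charge, at B3LYP-D3(BJ)/def2-SVP. In position along the path, the transition state is central in both members. The two bonds to O8 come next: at the transition state of the amino member, C6-O8 and C9-O8 are about equally far along, and C6-O8 and C9-O8 are about equally far along at the transition state of the methyl member. Across the pair, the two members are about the same in the mean share of their change in bond order that the three forming and breaking bonds have made, the charge on C9, the charge on O8, the charge on C6 and the synchronicity, all at the transition state.

What does the atom that carries the varied group show? In the calculation, the charge on C7 at the transition state of the amino member, -0.03 e, is more positive than that at the transition state of the methyl member, -0.11 e.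

Where does each step end? At the product side, the reaction energy in electronic energy between the minima at the two ends of the path at ωB97M-V/def2-TZVP//B3LYP-D3(BJ)/def2-SVP in the gas phase for the methyl member, 40.8 kcal/mol, is lower than that for the amino member, 47.9 kcal/mol.

How do the barriers come out at the level of the geometries? The amino member has a barrier of 87.9 kcal/mol in electronic energy above the minimum at the reactant end of the path at B3LYP-D3(BJ)/def2-SVP in the gas phase for the amino member. The methyl member has a barrier of 83.3 kcal/mol in electronic energy above the minimum at the reactant end of the path at B3LYP-D3(BJ)/def2-SVP in the gas phase for the methyl member.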